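On seeing `C#[CH:1].C=[C:2](C)[NH:8]N>>C=[CH:2]C.C#[C:1][NH:8]N`, the forecaster thought of a four-centre exchange. Partner A is `C#[CH:1]`, which bears C1 and H1, and partner B is `C=[C:2](C)[NH:8]N`, which bears C2 and N8. Read from the drawing, C1-H1 and N8-C2 break, while C2-H1 and N8-C1 form. H1 thus passes from C1 to C2, and N8 passes from C2 to C1. The methyl group stays on C2, and N8 keeps its second nitrogen.

How high would such a climb be? The forecaster reasoned that a four-centre exchange without a metal would be intrinsically costly. It thought that nothing in these structures would lower that cost much. The forecaster judged that C1-H1 would be a strong bond to give up. It reasoned that N8 would leave a carbon where its lone pair could delocalise into the alkene. It thought that the acetylenic carbon would offer N8 weaker delocalisation. The forecaster concluded that the barrier would stand in the range of uncatalysed exchanges of sigma bonds.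

What should the saddle point look like? H1 would shuttle across a short distance between two carbons, and C2-H1 should still be stretched well beyond its final length. The forecaster reasoned that N8-C1 would be heavier and slower to develop. It expected that bond to remain clearly longer than in the product. The forecaster judged that bond-making and bond-breaking would have advanced about equally, which would make the transition state central.

Now the height of the climb. The level is ωB97M-V/def2-TZVP//B3LYP-D3(BJ)/def2-SVP in the gas phase and the energies are given in electronic energy, unless something else is named; a barrier is counted from the complex of the two partners. The calculation arrives at a barrier in electronic energy above the complex of the two partners at ωB97M-V/def2-TZVP//B3LYP-D3(BJ)/def2-SVP in the gas phase that comes to 99.1 kcal/mol. The blind forecast of 65.0 kcal/mol for the barrier in electronic energy above the complex of the two partners at ωB97M-V/def2-TZVP//B3LYP-D3(BJ)/def2-SVP in the gas phase was 34.1 kcal/mol too low.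

Where does the migrating hydrogen stand at the saddle point? On the way to a C2-H1 distance of 1.10 Å at the product end of the path, the path passes through a C2-H1 distance of 1.31 Å at the transition state. The forecast of 1.45 Å for C2-H1 was 0.14 Å too long.

The nitrogen on its way to the acetylenic carbon comes next. The product end of the path has an N8-C1 distance of 1.34 Å at the product end of the path, and the optimised saddle point has an N8-C1 distance of 1.49 Å at the transition state. The forecast of 1.85 Å for N8-C1 was 0.36 Å too long.

The two bonds that break remain to be measured. Starting from a C1-H1 distance of 1.08 Å at the reactant end of the path, the hydrogen's old bond reaches a C1-H1 distance of 1.67 Å at the transition state. The bond that N8 gives up begins with an N8-C2 distance of 1.41 Å at the reactant end of the path and reaches an N8-C2 distance of 1.56 Å at the transition state.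

Which way does charge move between the partners? By bond order is meant the Wiberg bond order in the IAO basis, by charge the IAO charge, at B3LYP-D3(BJ)/def2-SVP. For the frontier orbitals, the gap from the HOMO of partner A to the LUMO of partner B at B3LYP-D3(BJ)/def2-SVP, 8.8 eV, is larger than the gap from the HOMO of partner B to the LUMO of partner A at B3LYP-D3(BJ)/def2-SVP, 6.4 eV. At the saddle point, partner B has given up 0.23 e of charge at the transition state, and partner A has taken up 0.23 e of charge at the transition state.

How far has each bond come? The two new bonds show C2-H1 with a bond order of 0.56 at the transition state and N8-C1 with a bond order of 0.89. The two old ones show C1-H1 with a bond order of 0.24 and N8-C2 with a bond order of 0.80. Measured against the two ends of the path, N8-C1 stands at 74% of its change in bond order, and C1-H1 stands at 73% of its change in bond order. For the remaining pair, C2-H1 stands at 60% of its change in bond order, and N8-C2 stands at 27% of its change in bond order. The guess that N8-C1 would be slower to develop does not hold: at the saddle point that bond is further along than C2-H1. In the sequence of events, along the path N8-C1 changes before N8-C2, and along the path C1-H1 and C2-H1 change together. The path runs in two stages through a single transition state, with no minimum between them. On average the four forming and breaking bonds stand at 58% of their change in bond order at the transition state. On the look of the saddle point, the blind forecast that the transition state would be central holds: the saddle point is central.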